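All four paths start from the same two molecules, `c1ccc(-[c:8]2[cH:6][cH:9]o[cH:4]2)cc1` and `FC[CH:5]=[O:1]`. The furan ring holds one oxygen and four carbons. The phenyl group stands on C8, the ring carbons beside the oxygen are C4 and C9, and C4 is the one joined to C8. In the aldehyde, C5 carries a fluoromethyl group, one hydrogen and a double bond to O1. Two bonds form on each path, and each joins one end of the aldehyde to C4 or C9. The furan oxygen stays bonded to both of these carbons. In the drawn products, C5-O1 drops to a single bond, C8-C6 rises to a double bond, and C4-C8 and C6-C9 drop to single bonds, while the phenyl group stays on C8. At each transition state the reacting atoms form a ring of six atoms.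

The fork lies in which end of the aldehyde goes to which ring carbon. On the meta paths, drawn as `c1ccc(-[c:8]2[cH:6][cH:9]o[cH:4]2)cc1.FC[CH:5]=[O:1]>>FC[C@@H:5]1[C@H:4]2O[C@H:9]([CH:6]=[C:8]2c2ccccc2)[O:1]1`, C4-C5 forms and C9-O1 forms, and the aldehyde carbon comes to stand on the bridgehead beside the phenyl-bearing carbon. On the para paths, drawn as `c1ccc(-[c:8]2[cH:6][cH:9]o[cH:4]2)cc1.FC[CH:5]=[O:1]>>FC[C@H:5]1[C@@H:9]2O[C@@H:4]([C:8](c3ccccc3)=[CH:6]2)[O:1]1`, C9-C5 forms and C4-O1 forms, and the aldehyde oxygen takes that place. Each way of joining then splits by name into endo and exo, and each name has its own product: endo meta leads to `FC[C@H]1O[C@H]2C=C(c3ccccc3)[C@@H]1O2`, exo para to `FC[C@H]1O[C@H]2O[C@@H]1C=C2c1ccccc1`, endo para to `FC[C@@H]1O[C@H]2O[C@@H]1C=C2c1ccccc1` and exo meta to `FC[C@H]1O[C@@H]2C=C(c3ccccc3)[C@H]1O2`. What stays open is plain enough. How far has each new bond come at each transition state? How high is each barrier, and do the names or the ways of joining separate the paths?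

How far a new bond has come is read from its bond order: the bond orders are of Wiberg's kind, in the IAO basis, at B3LYP-D3(BJ)/def2-SVP. The endo meta saddle point shows C4-C5 at 1.84 Å and C9-O1 at 2.05 Å at the transition state of the endo meta path. There, C4-C5 has covered 65% of the way to its product bond order, and C9-O1 has covered 38% of the way to its product bond order. Turning to the other way of joining, the optimised structure has C9-C5 at 1.87 Å and C4-O1 at 2.02 Å at the transition state of the exo para path. Along these bonds, C9-C5 has covered 62% of the way to its product bond order, and C4-O1 has covered 39% of the way to its product bond order. Its companion under the same joining shows C9-C5 at 1.87 Å and C4-O1 at 2.00 Å at the transition state of the endo para path. Here, C9-C5 has covered 63% of the way to its product bond order, and C4-O1 has covered 41% of the way to its product bond order. Back on the meta side stands C4-C5 at 1.81 Å and C9-O1 at 2.07 Å at the transition state of the exo meta path. For this structure, C4-C5 has covered 66% of the way to its product bond order, and C9-O1 has covered 38% of the way to its product bond order. Across the set, the transition state is central in all four paths.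

Now the energies. The level is ωB97M-V/def2-TZVP//B3LYP-D3(BJ)/def2-SVP in the gas phase, the energies are given in electronic energy and a barrier is counted from the separated molecules, unless something else is named. Taking the paths in the same sequence, the calculation has a barrier on the endo meta path of 18.8 kcal/mol in electronic energy above the separated molecules at ωB97M-V/def2-TZVP//B3LYP-D3(BJ)/def2-SVP in the gas phase. Next comes a barrier on the exo para path of 19.6 kcal/mol in electronic energy above the separated molecules at ωB97M-V/def2-TZVP//B3LYP-D3(BJ)/def2-SVP in the gas phase. Then there is a barrier on the endo para path of 19.4 kcal/mol in electronic energy above the separated molecules at ωB97M-V/def2-TZVP//B3LYP-D3(BJ)/def2-SVP in the gas phase. The set is complete with a barrier on the exo meta path of 18.1 kcal/mol in electronic energy above the separated molecules at ωB97M-V/def2-TZVP//B3LYP-D3(BJ)/def2-SVP in the gas phase.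

How do the two meta paths stand beside each other? The barrier in electronic energy above the separated molecules at ωB97M-V/def2-TZVP//B3LYP-D3(BJ)/def2-SVP in the gas phase of the endo meta path and that of the exo meta path lie 0.7 kcal/mol apart, which counts as about the same. On that gap, the exo meta path and the endo meta path lie too close to name a winner. The para pair reads in the same way: the barrier in electronic energy above the separated molecules at ωB97M-V/def2-TZVP//B3LYP-D3(BJ)/def2-SVP in the gas phase on the endo para path, 19.4 kcal/mol, and that on the exo para path, 19.6 kcal/mol, are about the same. Across the fork, the barrier in electronic energy above the separated molecules at ωB97M-V/def2-TZVP//B3LYP-D3(BJ)/def2-SVP in the gas phase on the exo para path, 19.6 kcal/mol, is higher than that on the exo meta path, 18.1 kcal/mol. From the endo para path to the exo meta path the barrier in electronic energy above the separated molecules at ωB97M-V/def2-TZVP//B3LYP-D3(BJ)/def2-SVP in the gas phase goes down by 1.3 kcal/mol, from 19.4 kcal/mol to 18.1 kcal/mol. The calculation finds a range of 1.5 kcal/mol between the lowest and the highest value of the barrier in electronic energy above the separated molecules at ωB97M-V/def2-TZVP//B3LYP-D3(BJ)/def2-SVP in the gas phase in the series.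

Which new bond has come further on the meta paths? C4-C5 is further along than C9-O1 at the transition state of the endo meta path, and at the transition state of the exo meta path, C4-C5 is further along than C9-O1.

The products come next, with a reaction energy on the endo meta path of -3.7 kcal/mol in electronic energy between the separate, relaxed molecules of the two sides at ωB97M-V/def2-TZVP//B3LYP-D3(BJ)/def2-SVP in the gas phase and a reaction energy on the exo para path of -3.9 kcal/mol in electronic energy between the separate, relaxed molecules of the two sides at ωB97M-V/def2-TZVP//B3LYP-D3(BJ)/def2-SVP in the gas phase. Beside them stand a reaction energy on the endo para path of -2.9 kcal/mol in electronic energy between the separate, relaxed molecules of the two sides at ωB97M-V/def2-TZVP//B3LYP-D3(BJ)/def2-SVP in the gas phase and a reaction energy on the exo meta path of -4.2 kcal/mol in electronic energy between the separate, relaxed molecules of the two sides at ωB97M-V/def2-TZVP//B3LYP-D3(BJ)/def2-SVP in the gas phase.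

The calculation also holds a barrier on the endo meta path of 15.1 kcal/mol in electronic energy above the separated molecules at B3LYP-D3(BJ)/def2-SVP in the gas phase and a barrier on the exo para path of 17.5 kcal/mol in electronic energy above the separated molecules at B3LYP-D3(BJ)/def2-SVP in the gas phase. Completing that set are a barrier on the endo para path of 17.4 kcal/mol in electronic energy above the separated molecules at B3LYP-D3(BJ)/def2-SVP in the gas phase and a barrier on the exo meta path of 15.1 kcal/mol in electronic energy above the separated molecules at B3LYP-D3(BJ)/def2-SVP in the gas phase.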